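The bonds to be made and broken in `C[B:3](C)[C@@H:4]1[CH:6]=[CH:5][C:9](c2ccc(Br)cc2)=[CH:1]1>>C[B:3](C)[C@H:6]1[CH:4]=[CH:1][C:9](c2ccc(Br)cc2)=[CH:5]1` are B3-C6, which forms, and B3-C4, which breaks. The step drawn here, read from left to right, is a [1,5]-sigmatropic shift of a boryl group around a cyclopentadiene ring. The two sides of this step are mirror images of one molecule, which a drawing without stereo marks does not show: the step is degenerate. The reactant has a five-membered carbon ring, with the atoms C4, C6, C5, C9 and C1 in that order around it. C4 is the one saturated ring carbon: it bears a hydrogen and the boron atom B3. Two methyl groups complete the three substituents on B3, and the boron atom has a formal charge of zero. The other four ring carbons make up the diene, whose double bonds are C6-C5 and C9-C1, linked through the single bond C5-C9. C6, C5 and C1 each bear a hydrogen, and C9 bears a para-bromophenyl group. C6 is a ring neighbour of C4, and the aryl-bearing C9 lies two ring atoms away from each of them, through C5 on one side and through C1 on the other. In the product, C6 is the saturated ring carbon and bears B3 and a hydrogen, while C4 bears a hydrogen alone. C4-C1 rises to a double bond and C5-C9 rises to a double bond; C6-C5 drops to a single bond and C9-C1 drops to a single bond. Counted from the reactant at its lowest located minimum: electronic energies, gas phase, geometries from B3LYP-D3(BJ)/def2-SVP throughout. From M06-2X/def2-TZVP to ωB97M-V/def2-TZVP this step's barrier goes from 3.0 kcal/mol to 4.0 kcal/mol: by +1.0 kcal/mol. Computed alike, 92 steps of its class show a median move of +0.9 kcal/mol; eight of ten of those steps lie between +0.1 kcal/mol and +1.4 kcal/mol: this step lies inside that span. Take the barrier at M06-2X/def2-TZVP of a next step computed alike and add the median of its class; the barrier at ωB97M-V/def2-TZVP should lie within 0.8 kcal/mol of that: for eight of ten or more of the counted steps the allowance was enough. Before anything is added, this step's two barriers stand 1.0 kcal/mol apart; the median puts the sum at 3.9 kcal/mol, a distance of 0.1 kcal/mol: within the allowance. This step does not belong to the 92 steps counted.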